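Reading the drawing for what sits where: `C[c:1]1c(C(=O)c2cccs2)cc(O)c(=O)[c:10]([O:3][CH2:9][CH:2]=[CH2:6])[cH:5]1>>C[C:1]1=C(C(=O)c2cccs2)C=C(O)C(=O)[C:10](=[O:3])[C@H:5]1[CH2:6][CH:2]=[CH2:9]`. The ring has seven members and carries a methyl group, a thiophene carbonyl group, a hydroxyl group and a ring ketone. C5 is a ring carbon bearing one hydrogen, with C10 and C1 as its ring neighbours. C10 carries the ether oxygen O3, and its other ring neighbour is the ketone carbon. C1 carries the methyl group, and the ring carbon next to it holds the thiophene carbonyl group. From O3 the allyl chain runs through the methylene C9 to C2 and on to the terminal carbon C6.

Comparing the two sides, C6-C5 forms and C9-O3 breaks. O3-C10 becomes a double bond, which gives a second ring ketone in the product. C2-C9 becomes double, and C6-C2 drops to a single bond. In the product C5 holds its hydrogen and the allyl group.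

In kind, the step is a Claisen shift of an allyl aryl ether.

A note for what comes next: bond orders are Wiberg's, from GFN2-xTB. Open questions: how long are the forming and breaking bonds at the saddle point, what are their bond orders, what is the barrier, and where does the step finish?

The transition state shows lengths of 2.18 Å for C6-C5 and 2.02 Å for C9-O3 at the saddle. For scale, the calculation finds C9-O3 measuring 1.45 Å in the path's first minimum and C6-C5 at 1.54 Å at the product end. The optimised structure carries C6-C5 with a bond order of 0.34 in the transition state and C9-O3 with a bond order of 0.35.

What about the allyl chain? Its two carbon-carbon bonds appear as C2-C9 with a bond order of 1.45 and C6-C2 with a bond order of 1.48. And the bonds around C10 and C5? Here the calculation shows O3-C10 with a bond order of 1.46, C10-C5 with a bond order of 1.26 and C5-C1 with a bond order of 1.17.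

Now the energies: gas-phase electronic energy is meant, measured from the starting minimum, where nothing else is named. Both geometries and energies were produced by OrbMol v2, a neural network potential. For this step the computation gives a 34.5 kcal/mol barrier. The step closes with a -3.0 kcal/mol reaction energy, from the first minimum to the last. The path was followed from one initial conformer. The potential was trained to match ωB97M-V in def2-TZVPD. A correction fitted to DFT on like steps lowered the energy of the saddle point by three tenths of a kcal/mol.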